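`CC(=O)c1ccc([CH2:1][S:8][S@@:9](C)=[O:4])cc1`

One bond has to be made, H1-O4, and two have to be broken, H1-C1 and S8-S9, in the reaction as drawn: `CC(=O)c1ccc([CH2:1][S:8][S@@:9](C)=[O:4])cc1>>CC(=O)c1ccc([CH:1]=[S:8])cc1.C[S:9][OH:4]`.

The step drawn here, read from left to right, is a syn elimination of a thiosulfinate over five centres, giving a thiocarbonyl compound and a sulfenic acid.

What stands on the left? A single molecule, `CC(=O)c1ccc([CH2:1][S:8][S@@:9](C)=[O:4])cc1`. Its benzene ring carries an acetyl group and, para to that group, the methylene carbon C1. C1 is bonded to S8, and S8 to S9. S9 is the sulfinyl sulfur, drawn as a stereocentre, and it bears a methyl group and the oxygen O4.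

What stands on the right? Two molecules. The thiocarbonyl compound is `CC(=O)c1ccc([CH:1]=[S:8])cc1`, with C1 as its carbon and S8 as its sulfur. The sulfenic acid is `C[S:9][OH:4]`, in which O4 lies between S9 and H1.

What does each change do at the atoms concerned? With H1-C1 lost, C1 keeps one hydrogen, and C1-S8 rises to a double bond. With H1-O4 new, O4 is a hydroxyl oxygen, and S9-O4 drops to a single bond. With S8-S9 gone, S9 is no longer a stereocentre.

Which atoms take part, and do any of them carry a charge? C1, S8, S9, O4 and H1 are the reacting atoms, and at the transition state they form a ring of five atoms. No atom carries a formal charge on either side.

The class is one in which one molecule becomes two; geometries, harmonic frequencies and energies are all computed at B3LYP-D3(BJ)/def2-SVP in the gas phase; for both reaction energies the reactant side's energy is taken off the product side's: a difference between the separate, relaxed molecules of the two sides; free energies are for ideal gases at 298.15 K, each species at 1 atm.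

The electronic reaction energy of this step, 13.6 kcal/mol, becomes -0.8 kcal/mol in free energy: the correction amounts to -14.4 kcal/mol.

One molecule ends as two, so vibration has turned into free motion: the entropy term alone comes to -12.7 kcal/mol; the remaining -1.7 kcal/mol of the correction comes from zero-point energy and thermal enthalpy.

Leaving the class aside and counting all 8,144 computed steps in which one molecule becomes two, none larger than 24 non-hydrogen atoms, around a median of -15.1 kcal/mol, four in five of the corrections lie from -17.1 kcal/mol to -13.3 kcal/mol; so a step of no known class is estimated by its electronic reaction energy less 15.1 kcal/mol, with 2.0 kcal/mol as the margin. That margin comes from the steps counted, most of which lose a small molecule, and does not hold for every class: many steps that split a molecule take off about 18 kcal/mol.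

Set apart as this class, 83 counted steps show a median correction of -14.2 kcal/mol, with -15.4 kcal/mol to -13.5 kcal/mol for four in five; this step's own correction lies inside that range.

On a further step of the class the estimate of the reaction energy in free energy is its electronic reaction energy less 14.2 kcal/mol, give or take 1.2 kcal/mol (how far that range reaches from its median); the margins told here describe the correction's spread, not the reaction energy's accuracy.

For this step the coarser estimate is -1.5 kcal/mol, the computed value -0.8 kcal/mol: 0.7 kcal/mol away, inside the coarser rule's margin of 2.0 kcal/mol.

Worked with the class's median, 13.6 kcal/mol less 14.2 kcal/mol comes to -0.6 kcal/mol, 0.2 kcal/mol from the computed -0.8 kcal/mol, inside the class's margin of 1.2 kcal/mol; the nearer estimate is the class's. Oxidised sulfur needs a larger basis than def2-SVP. B3LYP-D3(BJ)/def2-SVP puts this step's electronic reaction energy too low: on the same geometries ωB97M-V/def2-TZVP gives +19.7 kcal/mol. In free energy that makes +5.3 kcal/mol, which is uphill, not downhill.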